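Take the bonds in `Fc1ccccc1[C:4]#[N+:1][CH2-:7].C[C:9](C(F)(F)F)=[O:5]>>C[C@:9]1(C(F)(F)F)[C:4](c2ccccc2F)=[N:1][CH2:7][O:5]1`: C4-C9 and C7-O5 form, N1-C4 drops from a triple to a double bond, and C9-O5 drops to a single bond. As drawn, from left to right, this step is a 1,3-dipolar cycloaddition of a nitrile ylide to a carbonyl group. Partner A is `[CH2-:7][N+:1]#[C:4]c1ccccc1F`, which bears N1, C4 and C7, and partner B is `C[C:9](=[O:5])C(F)(F)F`, which bears O5 and C9.

What sits on the reacting atoms? C4 carries a benzene ring with a fluorine on the ring carbon next to the point of attachment, while C7 is a plain methylene end with two hydrogens. C9 is the carbonyl carbon of partner B and carries a methyl group and a trifluoromethyl group, so it ends up with four different neighbours in the product. The product is a five-membered ring with one nitrogen and one oxygen in it. Three things are open. Do the two ends of partner A reach partner B evenly? Which partner hands electrons to which? What does the whole thing cost?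

Start at the saddle point, which has a single imaginary frequency of 210i cm-1 and C4-C9 at 2.15 Å and C7-O5 at 2.34 Å at the transition state. The product has C4-C9 at 1.56 Å at the product end of the path and C7-O5 at 1.43 Å. Bond orders are Wiberg bond orders in the IAO basis and charges are IAO charges, at B3LYP-D3(BJ)/def2-SVP. Which of the two new bonds has come further? At the transition state, C7-O5 is less advanced than C4-C9, with C4-C9 with a bond order of 0.36 at the transition state and C7-O5 with a bond order of 0.17. C4-C9 has covered 32% of the way to its product bond order, and C7-O5 has covered 15% of the way to its product bond order. The two forming bonds have made 24% of their change in bond order on average, and the saddle point is early.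

Now the electrons: which partner hands them over? Partner A has given up 0.31 e of charge at the transition state, and partner B has taken up 0.31 e of charge at the transition state. A look at the frontier orbitals gives a second reading: the gap from the HOMO of partner A to the LUMO of partner B at B3LYP-D3(BJ)/def2-SVP, 3.7 eV, is smaller than the gap from the HOMO of partner B to the LUMO of partner A at B3LYP-D3(BJ)/def2-SVP, 6.2 eV.

On to the cost. For the energies from here on, the level is ωB97M-V/def2-TZVP//B3LYP-D3(BJ)/def2-SVP in the gas phase, the energies are given in electronic energy and a barrier is counted from the complex of the two partners, unless something else is named. What does it take to bend each partner into shape? The electronic distortion energy of partner A at B3LYP-D3(BJ)/def2-SVP in the gas phase, 9.4 kcal/mol, is smaller than that of partner B, 11.2 kcal/mol. Set against that is an electronic interaction energy of -28.6 kcal/mol between the two distorted partners at the transition state at B3LYP-D3(BJ)/def2-SVP in the gas phase. How high is the climb from the complex? The calculation gives a barrier of 2.0 kcal/mol in electronic energy above the complex of the two partners at ωB97M-V/def2-TZVP//B3LYP-D3(BJ)/def2-SVP in the gas phase. And where does the step end? It closes with a reaction energy that comes to -53.3 kcal/mol in electronic energy between the minima at the two ends of the path at ωB97M-V/def2-TZVP//B3LYP-D3(BJ)/def2-SVP in the gas phase.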